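`CC(C)([N:5]=[O:2])[CH2:7][CH2:9][OH:4]`

Start with the bonds, and take them one at a time. C7-N5 forms and O2-H4 forms. C9-C7 breaks and O4-H4 breaks. That makes two new bonds and two that are given up. Here is the whole step with its labels: `CC(C)([N:5]=[O:2])[CH2:7][CH2:9][OH:4]>>CC1(C)[N:5]([OH:2])[CH2:7]1.[O:4]=[CH2:9]`.

What does that do to the molecule? The reactant `CC(C)([CH2:7][CH2:9][OH:4])[N:5]=[O:2]` is an open chain that carries a nitroso group at one end and a hydroxyl group at the other. H4 leaves the hydroxyl oxygen O4 and goes to the nitroso oxygen O2. C9 and O4 depart as `[CH2:9]=[O:4]`; C9-O4 rises to a double bond. C7, cut free from C9, joins N5, and N5-O2 drops to a single bond. The product `CC1(C)CN1O` holds a ring of three atoms, with a hydroxyl group on its nitrogen.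

How are these changes arranged at the saddle point? The reacting atoms there form a ring of six atoms.

Now to the matter of today. The saddle point and the minima on both sides of it were optimised at B3LYP-D3(BJ)/def2-SVP, and every other level is a single point on those structures. How high is the barrier? How much does the number move when you change the level and keep the structures?

You need a convention before any number makes sense, and it is this: barriers are counted from the minimum at the reactant end of the path; unless something else is named they are given in electronic energy, in the gas phase, at B3LYP-D3(BJ)/def2-SVP.

Take the shifts before the barriers. You can switch off the dispersion term and leave everything else alone: at B3LYP-D3(BJ)/def2-SVP, in electronic energy, the D3(BJ) dispersion term moves the barrier, counted from the minimum at the reactant end of the path, by 0.7 kcal/mol, which counts as about the same. What happens when you go to the other level instead? In the calculation, going from B3LYP-D3(BJ)/def2-SVP to M06-2X/def2-TZVP//B3LYP-D3(BJ)/def2-SVP, in electronic energy in the gas phase, raises the barrier, counted from the minimum at the reactant end of the path, by 4.1 kcal/mol.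

Now you can set the barriers themselves side by side: keeping the structures of the saddle point and of the minima on both sides as B3LYP-D3(BJ)/def2-SVP gave them, the barrier in electronic energy above the minimum at the reactant end of the path in the gas phase is 55.0 kcal/mol at B3LYP-D3(BJ)/def2-SVP, 54.4 kcal/mol at B3LYP/def2-SVP and 59.2 kcal/mol at M06-2X/def2-TZVP.

What about the two ends of the path? At the geometry's own level the step comes out with a reaction energy of 19.8 kcal/mol in electronic energy between the minima at the two ends of the path at B3LYP-D3(BJ)/def2-SVP in the gas phase. With the dispersion term left out you get a reaction energy of 16.7 kcal/mol in electronic energy between the minima at the two ends of the path at B3LYP/def2-SVP//B3LYP-D3(BJ)/def2-SVP in the gas phase. The remaining level gives a reaction energy of 18.1 kcal/mol in electronic energy between the minima at the two ends of the path at M06-2X/def2-TZVP//B3LYP-D3(BJ)/def2-SVP in the gas phase.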